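Both paths start from the same two molecules, the diene `C1[CH:4]=[CH:8][CH:5]=[CH:1]1` and the dienophile `CC[C:3](C(=O)OC)=[CH2:6]`. In the diene, C4 is double-bonded to C8 and C5 to C1, while a single bond joins C8 to C5. An unlabelled methylene carbon links C4 to C1 and closes a five-membered ring. In the dienophile, the methylene end C6 is double-bonded to C3, and C3 carries an ethyl group and the ester group.

Which bonds change? The exo path runs `C1[CH:4]=[CH:8][CH:5]=[CH:1]1.CC[C:3](C(=O)OC)=[CH2:6]>>CC[C@@:3]1(C(=O)OC)[C@@H:1]2C[C@@H:4]([CH:8]=[CH:5]2)[CH2:6]1`, and the endo path runs `C1[CH:4]=[CH:8][CH:5]=[CH:1]1.CC[C:3](C(=O)OC)=[CH2:6]>>CC[C@@:3]1(C(=O)OC)[C@H:1]2C[C@H:4]([CH:8]=[CH:5]2)[CH2:6]1`. On each of them two bonds form, C4-C6 and C1-C3. C4-C8, C5-C1 and C6-C3 each drop to a single bond, and C8-C5 rises to a double bond.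

Where, then, is the fork? It lies in the name of each path, and the reference group is the methoxycarbonyl group. On the endo path this group on the dienophile points towards the diene's two inner carbons, and on the exo path it points away from them. Both transition states are s-cis: the non-reacting carbonyl group on C3 has its oxygen on the same side of its bond to C3 as the double bond C6-C3. In each, the reacting atoms form a ring of six atoms.

That leaves three open questions. How far has each new bond come at each transition state? How high is each barrier? Does the exo or the endo path show the lower one?

Take the exo path. The bond orders are of Wiberg's kind, in the IAO basis, at B3LYP-D3(BJ)/def2-SVP. Which of the two new bonds has come further here? C4-C6 at the exo transition state, 2.06 Å, is shorter than C1-C3, 2.44 Å. In the calculation, at the exo transition state, C4-C6 is further along than C1-C3.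

Now the endo path, with the same two bonds in view. C4-C6 at the endo transition state, 2.06 Å, is shorter than C1-C3, 2.45 Å. The optimised structure gives the same kind of answer: at the endo transition state, C4-C6 is further along than C1-C3.

How high does each path go? What follows is electronic energy at ωB97M-V/def2-TZVP on geometries from B3LYP-D3(BJ)/def2-SVP in the gas phase, with each barrier counted from the separated molecules, wherever nothing else is named. The barrier in electronic energy above the separated molecules at ωB97M-V/def2-TZVP//B3LYP-D3(BJ)/def2-SVP in the gas phase on the exo path, 13.7 kcal/mol, and that on the endo path, 14.6 kcal/mol, are about the same.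

How wide is the gap between the two barriers? The barrier in electronic energy above the separated molecules at ωB97M-V/def2-TZVP//B3LYP-D3(BJ)/def2-SVP in the gas phase of the endo path and that of the exo path lie 0.9 kcal/mol apart, which counts as about the same.

Can one path be named over the other? The exo path and the endo path lie too close to name a winner.

What sets the two transition states apart in their geometry and bond changes? The two paths are about the same in the C4-C6 distance, the C1-C3 distance, the share of its change in bond order that C4-C6 has made and the share of its change in bond order that C1-C3 has made, all at the transition state.

Where on the path do these structures stand? The transition state is early in both paths.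

What of the products, `CC[C@:3]1(C(=O)OC)[CH2:6][C@@H:4]2[CH:8]=[CH:5][C@H:1]1C2` on the exo path and `CC[C@:3]1(C(=O)OC)[CH2:6][C@H:4]2[CH:8]=[CH:5][C@@H:1]1C2` on the endo path? In each, C3 keeps the ethyl group and the ester group and is now bonded to C1 and C6, C6 is bonded to C4, and C8 and C5 share the remaining double bond. How do the two compare in energy? The reaction energy in electronic energy between the separate, relaxed molecules of the two sides at ωB97M-V/def2-TZVP//B3LYP-D3(BJ)/def2-SVP in the gas phase on the exo path, -29.0 kcal/mol, and that on the endo path, -29.2 kcal/mol, are about the same.

And the barriers at the level of the geometries? The barrier in electronic energy above the separated molecules at B3LYP-D3(BJ)/def2-SVP in the gas phase on the endo path, 8.7 kcal/mol, is higher than that on the exo path, 7.5 kcal/mol.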